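What barrier does this step have, and what does its transition state look like?

Let us begin with what the forecaster had in front of it. It could see the structures and the bonds that change, and it could see no number from the calculation. The step as drawn is `c1(-n2c3NC(=CC[C@H](c3c(n2)C)[C@:1]([O-:7])([NH+:8]2CCCC2)OCC(F)(F)F)C(=O)O)ccccc1.[c:5]1(cccc[nH:10]1)=[O:4]>>C(F)(CO[C@:1]([OH:7])([C@@H]1CC=C(Nc2n(-c3ccccc3)nc(c12)C)C(=O)O)[N:8]1CCCC1)(F)F.[n:10]1cccc[c:5]1[OH:4]`. What happens here is a proton relay by way of 2-pyridone which converts a zwitterionic tetrahedral adduct into the neutral one. In the substrate, C1 bears O7, which carries a negative charge, and N8, which carries a positive charge and H8. In the pyridone, H10 sits on N10, and O4 is double-bonded to C5. Between the two sides of the drawing, O7-H10 and H8-O4 form, while N8-H8 and N10-H10 break.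

Now follow the forecaster's reasoning. The forecaster reasoned that charges on atoms bonded to the same carbon would be poorly supported. It expected their neutralisation to release far more energy than the tautomerisation of the pyridone would cost. The forecaster concluded that this driving force should keep the barrier down. The forecaster thought the main cost would be tightening the cyclic arrangement and stretching the two bonds to hydrogen.

The forecaster also reasoned about the two protons. It reasoned that the strong attraction between H10 and O7 should stretch N10-H10 in the reactant. The forecaster pictured H10 as the proton that should have moved more at the transition state. H8 should stay mainly on N8, and H8-O4 should be a fairly long contact.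

Now let us turn to the calculation. The origin of geometries and energies is the neural network potential OrbMol v2. Gas-phase electronic energy is meant, measured from the path's first minimum, except where stated; at the start of the path the molecules form a single complex.

Take the height of the step. For this step the computation returns a 5.3 kcal/mol barrier. The blind guess of 3.0 kcal/mol for the barrier lay 2.3 kcal/mol too low. The path began from a single starting conformer.

Now to the transition state itself. Bond orders are of Wiberg's kind, computed with GFN2-xTB.

Look at H10 on the pyridone side. The optimised structures have N10-H10 at 1.05 Å in the path's first minimum and N10-H10 at 1.34 Å at the transition state. The forecast of 1.25 Å for N10-H10 was 0.09 Å too short.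

On the substrate side of H10, the structures show O7-H10 at 1.16 Å in the transition structure and O7-H10 at 0.99 Å at the path's end. The transition state carries N10-H10 with a bond order of 0.37 at the saddle point beside O7-H10 with a bond order of 0.49.

Two carbon-oxygen bonds belong to the picture as well. Here the transition state has C1-O7 with a bond order of 1.12 and O4-C5 with a bond order of 1.39.

That leaves the other proton, H8, which sits on N8 in the substrate and on O4 in the hydroxypyridine product. On the nitrogen, the structures have N8-H8 of length 1.04 Å at the path's reactant end and N8-H8 at 1.08 Å in the transition structure. The bond orders around this proton are N8-H8 with a bond order of 0.73 and H8-O4 with a bond order of 0.16.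

Finally, consider the oxygen that receives H8. The structures give H8-O4 of length 1.00 Å in the path's last minimum and H8-O4 at 1.54 Å at the transition state. The guess of 1.45 Å for H8-O4 was 0.09 Å too short. The potential mimics ωB97M-V with def2-TZVPD. A shift fitted to DFT on related steps lowered the energy of the saddle point by three tenths of a kcal/mol.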